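`CC/[N:5]=[N+:7](/C)[O-:9].[CH2:2]=[CH2:4]`

The ring of atoms in which the bonds change has five members at the saddle point, N5, N7, O9, C4 and C2, and the step is this one: `CC/[N:5]=[N+:7](/C)[O-:9].[CH2:2]=[CH2:4]>>CC[N:5]1[N:7](C)[O:9][CH2:4][CH2:2]1`. Go round that ring and note what each link is at the start. N5 and N7 share a double bond. N7 and O9 share a single bond as drawn, with the formal plus on N7 and the formal minus on O9. O9 and C4 are not bonded yet, and neither are C2 and N5. C4 and C2 share the double bond of `C=C`, and that molecule is just two methylene ends.

Substituents next. The ethyl group is bonded to N5 and the methyl group to N7. Neither takes part in any bond change: in `CC[N:5]1[CH2:2][CH2:4][O:9][N:7]1C` the ethyl group is still on N5 and the methyl group still on N7.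

Now the left side, read forward. O9 has one bonded neighbour, N7. N5 has two, the ethyl carbon and N7. The ends of the chain of N5, N7 and O9 are N5 and O9, and the carbons of the other partner are C2 and C4. Note to self: C2 goes to N5 and C4 goes to O9.

On the right side, N5 is bonded to C2 and O9 to C4, so two new bonds are needed, and N5-C2 and O9-C4 both form in the same step. N5-N7 drops to a single bond, and C2-C4 drops to a single bond. N7 is bonded to O9 on both sides as drawn, and the formal charges on N7 and O9 are gone in the product. The product has no double bond left.

Energies are electronic, at B3LYP-D3(BJ)/def2-SVP; the barrier is counted from the complex of the two partners; each number in a solvent rests on single points at the gas-phase geometries and is set against the gas phase; 0.5 kcal/mol or less counts as about the same. In the calculation the step has a barrier of 26.3 kcal/mol in the gas phase. For acetonitrile, the conductor-like model raises the barrier by 0.6 kcal/mol; SMD lowers it by 0.2 kcal/mol: the second counts as about the same as in the gas phase. For toluene, the conductor-like model raises the barrier by 0.3 kcal/mol; SMD lowers it by 0.4 kcal/mol: both count as about the same as in the gas phase. Between the two solvents in the conductor-like model the barrier differs by 0.3 kcal/mol, which counts as about the same. By charge is meant the IAO charge. The labelled atoms are N5, N7 and O9 of `CC/[N:5]=[N+:7](/C)[O-:9]` and C2 and C4 of `[CH2:2]=[CH2:4]`, and at them N5-C2 and O9-C4 form and N5-N7 and C2-C4 drop to single bonds. The labelled atoms bear 0.37 e less charge, whatever its sign, at the transition state than at the reactant end of the path. Take 100 steps computed alike whose labelled atoms bear over 0.10 e less charge, signs aside, at the transition state: acetonitrile in the conductor-like model lowers the barrier in 31 of them, leaves it about the same in 36 and raises it in 33; this step is among the 33 with the higher barrier; in SMD acetonitrile leaves this step's barrier about the same.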